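`C[Si](C)(C)O[C@H:3]1[CH:1]=[CH:7][O:5]1`

Which bonds have to be made and broken among C3, C1, C7 and O5 in `C[Si](C)(C)O[C@H:3]1[CH:1]=[CH:7][O:5]1>>C[Si](C)(C)O/[CH:3]=[CH:1]/[CH:7]=[O:5]`? As drawn, from left to right, this step is a four-electron ring opening of a 2H-oxete. On the left you have a four-membered ring with one oxygen and one carbon-carbon double bond. C3 is its saturated carbon, a stereocentre as drawn, and it bears the trimethylsilyloxy group. On the right you have an open chain, an unsaturated aldehyde. What is gone? O5-C3 breaks, and the ring opens there. What is new on the product side? O5-C7 rises to a double bond, and you can now read C7 as the aldehyde carbon, with O5 as its carbonyl oxygen. C1-C3 rises to a double bond, drawn trans, with the trimethylsilyloxy group at its C3 end and the aldehyde carbon at its C1 end. And the double bond of the ring? C7-C1 drops to a single bond. C3 is no stereocentre on the right.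

Each reaction energy is the difference between the reactant and the product, each at its lowest located minimum: what the product side has, less what the reactant side has; in this class one molecule becomes another; the level is B3LYP-D3(BJ)/def2-SVP in the gas phase, for geometries and harmonic frequencies too; 298.15 K, every species an ideal gas at 1 atm. For this step the calculation gives a reaction energy of -29.8 kcal/mol in electronic energy and of -31.4 kcal/mol in free energy: its correction is -1.6 kcal/mol. -1.7 kcal/mol is the entropy term by itself: with the count of molecules unchanged, translation carries over and rotation nearly so; the rest of the correction, +0.1 kcal/mol, is zero-point energy and thermal enthalpy. Class aside, over 14,077 computed steps in which one molecule becomes another, none larger than 26 non-hydrogen atoms, the median of the corrections is 0.0 kcal/mol and four in five fall between -1.7 kcal/mol and +2.8 kcal/mol; without a class to go by, the estimate is the electronic reaction energy itself, give or take 2.8 kcal/mol. Set apart as this class, 319 counted steps show a median correction of -1.3 kcal/mol, with -2.0 kcal/mol to -0.7 kcal/mol for four in five; the step told here stands inside that range. The reaction energy in free energy of a further step of this class is estimated by its electronic reaction energy less 1.3 kcal/mol, the margin being 0.7 kcal/mol, as far as that range reaches from the median; the two margins come from how far the corrections scatter; the error of the level itself is in neither. Worked on this step, the rule by the count of molecules keeps -29.8 kcal/mol; computed: -31.4 kcal/mol; 1.6 kcal/mol apart, inside the count's margin of 2.8 kcal/mol. The class's rule, worked likewise: -29.8 kcal/mol less 1.3 kcal/mol gives -31.1 kcal/mol, 0.3 kcal/mol from the computed -31.4 kcal/mol, inside the class's margin of 0.7 kcal/mol; of the two the class's rule lands nearer.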